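`[Cl:9][C:8][Cl:3].COC(=O)CC[C:1]#[CH:7]>>COC(=O)CC[C:1]1=[CH:7][C:8]1([Cl:9])[Cl:3]`

`[Cl:9][C:8][Cl:3].FC(F)C[C:1]#[CH:7]>>FC(F)C[C:1]1=[CH:7][C:8]1([Cl:9])[Cl:3]`

Taken from left to right as drawn, the one reaction is an addition of a singlet carbene to an alkyne (a cyclopropene forms) and so is the other.

Both reactions take the same carbene, C8 bearing Cl9 and Cl3, and in both the second molecule on the left-hand side is a terminal alkyne, with C1 and C7 joined by a triple bond and a hydrogen on C7. On the right-hand side of each reaction stands one molecule, a cyclopropene with a three-membered ring. The ring atoms are C1, C7 and C8, and C8 carries Cl9 and Cl3 as a ring carbon. Two bonds are new on the right-hand side, C8-C7 and C8-C1, and no bond drawn on the left-hand side is gone. C7-C1, a triple bond on the left-hand side, is a double bond in the ring. In the (methoxycarbonyl)methyl member, C1 bears a methylene carbon that carries the (methoxycarbonyl)methyl group, an ester group attached through a second methylene carbon. In the difluoromethyl member, C1 bears a methylene carbon that carries the difluoromethyl group, a carbon with two fluorine atoms and one hydrogen. This group is the one change between the members. On each side it sits further off from the atoms whose bonds change: the methylene carbon stands between it and C1, on the alkyne on the left and on the ring on the right.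

A difference of 1.0 kcal/mol or less is too close to call; above that, the lower reaction energy is the more negative or less positive one; the structures of reactants and products were optimised once, at B3LYP-D3(BJ)/def2-SVP, and both levels use them; only the level changes; the reaction energies stay electronic and in the gas phase; one definition serves both members: right-hand side less left-hand side, taken between the separate, relaxed molecules of the two sides. The (methoxycarbonyl)methyl member's reaction energy at B3LYP-D3(BJ)/def2-SVP amounts to -74.8 kcal/mol, the difluoromethyl member's to -71.7 kcal/mol, so that the (methoxycarbonyl)methyl member lies 3.1 kcal/mol lower. For the reaction energy at B3LYP-D3(BJ)/def2-TZVP the calculation returns -64.5 kcal/mol for the (methoxycarbonyl)methyl member and -63.4 kcal/mol for the difluoromethyl member; the two differ by 1.1 kcal/mol, with the (methoxycarbonyl)methyl member the lower. The difference, the difluoromethyl member's reaction energy less the (methoxycarbonyl)methyl member's, is what a formal exchange would cost or give: the difluoromethyl member's reaction forwards together with the (methoxycarbonyl)methyl member's backwards. Putting B3LYP-D3(BJ)/def2-TZVP in place of B3LYP-D3(BJ)/def2-SVP shifts the (methoxycarbonyl)methyl member's reaction energy by +10.3 kcal/mol and the difluoromethyl member's by +8.3 kcal/mol; the difference reads +3.1 kcal/mol at B3LYP-D3(BJ)/def2-SVP and +1.1 kcal/mol at B3LYP-D3(BJ)/def2-TZVP and so changes by 2.0 kcal/mol. For this class the count runs over 177 pairs, which draw on 135 reactions: signs aside, the median is 8.3 kcal/mol for a reaction energy's shift and 0.4 kcal/mol for a difference's change, and 1.0 kcal/mol bounds the change in eight pairs out of ten; a lower member is named at B3LYP-D3(BJ)/def2-SVP in 79 pairs; at B3LYP-D3(BJ)/def2-TZVP that member stays lower in 55, gives way in none, and the call is too close in 24; that count includes this pair. For a pair of the class that was not counted, the difference at B3LYP-D3(BJ)/def2-TZVP can be put equal to the one at B3LYP-D3(BJ)/def2-SVP, a rule that is off by 1.0 kcal/mol or less eight times out of ten; of the 79 ranked pairs the ranking survives in 55; for a single reaction energy the median shift is 8.3 kcal/mol, two times the difference's 0.4 kcal/mol or more; the accuracy of either level is not what these counts test. This pair: a change of 2.0 kcal/mol in the difference, outside the 1.0 kcal/mol that covers eight pairs in ten; and the (methoxycarbonyl)methyl member keeps the lower reaction energy from B3LYP-D3(BJ)/def2-SVP to B3LYP-D3(BJ)/def2-TZVP.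

How often such an estimate holds was counted on some computed cases of the class; for further cases it may hold less often.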